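Exam question: follow the step `CC/[CH:1]=[N+:5](\C)[CH2-:7].CC[C:3]#[C:2]C>>CC[C@@H:1]1[N:5](C)[CH2:7][C:3](CC)=[C:2]1C` from its two partners to the ring that it closes, and state its barrier and the place of its transition state.

In the azomethine ylide `[CH2-:7]/[N+:5](C)=[CH:1]/CC`, C1 carries a hydrogen and an ethyl group and is drawn with a double bond to N5. N5 bears a methyl group and the formal positive charge. C7, the other neighbour of N5, is a methylene end with the formal negative charge. In the alkyne `C[C:2]#[C:3]CC`, C2 carries a methyl group and C3 an ethyl group, and a triple bond joins the two. The drawing links C1 to C2 and C7 to C3, so the ethyl-bearing C1 meets the methyl-bearing C2, and the methylene end meets the ethyl-bearing C3. Two bonds form, C1-C2 and C7-C3. C1-N5 is drawn double on the left and single on the right; C2-C3 is drawn triple on the left and double on the right. The groups on C1, N5, C2 and C3 keep their bonds in the drawing. The product `CC[C:3]1=[C:2](C)[C@H:1](CC)[N:5](C)[CH2:7]1` holds a five-membered ring with one nitrogen atom, and C1 in it is a stereocentre. The ring runs C1, N5, C7, C3, C2 and back to C1.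

The step drawn here, read from left to right, is a 1,3-dipolar cycloaddition of an azomethine ylide to an alkyne.

For every number that comes, the level is B3LYP-D3(BJ)/def2-SVP in the gas phase, the energies are given in electronic energy and a barrier is counted from the complex of the two partners, unless something else is named. In the same way, by bond order is meant the Wiberg bond order in the IAO basis, by charge the IAO charge.

Where does the transition state lie on the path? The transition state lies at 29% of the stretch of the path in which the bonds change.

How high is it? The calculation gives a barrier of 4.1 kcal/mol at B3LYP-D3(BJ)/def2-SVP in the gas phase, in electronic energy, above the complex of the two partners. Beside it stands a barrier of 5.0 kcal/mol at ωB97M-V/def2-TZVP//B3LYP-D3(BJ)/def2-SVP in the gas phase, in electronic energy, above the complex of the two partners.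

Now to C1-C2 and C7-C3 at that point. 29% into the stretch of the path in which the bonds change, the electronic energy at B3LYP-D3(BJ)/def2-SVP in the gas phase stands at 4.1 kcal/mol above the complex of the two partners; C1-C2 is 2.58 Å long (bond order 0.17), C7-C3 is 2.51 Å long (0.19).

Is the transition state early or late? Early or late is judged here by the bond orders: on average the two forming bonds have come 18% of their way at the transition state (early under 40%, late over 60%), which makes it early; the place on the way, in per cent of the stretch, is a second measure. The path has a single stage.

Further along, the atoms to watch are still C1, C2, C7 and C3. 74% into the stretch of the path in which the bonds change, the electronic energy at B3LYP-D3(BJ)/def2-SVP in the gas phase stands at 23.7 kcal/mol below the complex of the two partners; C1-C2 is 2.04 Å long (bond order 0.71), C7-C3 is 1.85 Å long (0.79). From the point at 74% of that stretch the energy has 49.5 kcal/mol yet to fall to the minimum at the product end of the path. The step has a -73.2 kcal/mol reaction energy at B3LYP-D3(BJ)/def2-SVP in the gas phase, in electronic energy, between the minima at the two ends of the path.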